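`[N-:4]=[N+:1]=[O:2].C[C:3]#[C:9]c1ccoc1`

The ring in which the bonds change has five atoms, N4, N1, O2, C9 and C3, and they carry these labels in the reaction as drawn: `[N-:4]=[N+:1]=[O:2].C[C:3]#[C:9]c1ccoc1>>C[c:3]1[n:4][n:1][o:2][c:9]1-c1ccoc1`.

The step drawn here, read from left to right, is a 1,3-dipolar cycloaddition of nitrous oxide to an alkyne.

What are the two molecules on the left? Nitrous oxide, `[N-:4]=[N+:1]=[O:2]`, is a chain of three atoms: N4 at one end carries the formal negative charge, N1 in the middle carries the formal positive charge, and double bonds link N4 to N1 and N1 to O2. The alkyne, `C[C:3]#[C:9]c1ccoc1`, has its triple bond between C3 and C9.

What stands on the right? The product, `C[c:3]1[n:4][n:1][o:2][c:9]1-c1ccoc1`, is one molecule, a new ring that bears a furan ring as a substituent.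

Which bonds are new? Two bonds form: O2-C9 joins the oxygen end of the chain to one alkyne carbon, and N4-C3 joins the nitrogen end to the other.

What is gone? No bond breaks as drawn. The triple bond between C3 and C9 is gone, and C9-C3 stands in the product as a ring bond. O2-N1 and N1-N4 stand there as ring bonds too, and the formal charges on N1 and N4 are gone.

What sits at the reacting atoms? A methyl group sits on C3. A furan ring sits on C9, bonded through a ring carbon with one carbon between it and the furan oxygen.

For both reaction energies the reactant side's energy is taken off the product side's: a difference between the separate, relaxed molecules of the two sides; throughout this class two molecules become one; energies, geometries and harmonic frequencies alike come from B3LYP-D3(BJ)/def2-SVP, gas phase; free energies are for ideal gases at 298.15 K, each species at 1 atm; the entropy term of a correction is minus that temperature times the change of entropy, so a loss of entropy gives it a plus sign.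

This step's reaction energy: -44.2 kcal/mol in electronic energy, -28.0 kcal/mol in free energy; the correction is +16.2 kcal/mol.

By itself the entropy term is +14.2 kcal/mol: of two molecules' translation and rotation only one molecule's is left in the product; zero-point energy and thermal enthalpy make up the other +2.0 kcal/mol of the correction.

Over all 30,148 computed steps in which two molecules become one, whatever their class, none larger than 28 non-hydrogen atoms, the correction has a median of +18.1 kcal/mol, and four in five lie between +16.0 kcal/mol and +19.8 kcal/mol; where no class is known, the rule by the count of molecules serves: add 18.1 kcal/mol to the electronic reaction energy and keep a margin of 2.1 kcal/mol. That margin comes from the classes counted, most of them cycloadditions, and does not hold for every class: many steps that join two molecules add only about 15 kcal/mol.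

Within the class, over 119 counted steps, the correction has its median at +15.0 kcal/mol; +14.5 kcal/mol to +16.3 kcal/mol holds four of five; this step lies inside that range.

Knowing the class sharpens the estimate: add 15.0 kcal/mol to the electronic reaction energy of a further step to reach the one in free energy, margin 1.3 kcal/mol, and at least four in five of the counted corrections lie that near the median; both margins are on the correction between the two kinds of energy, neither on the level's own error.

For this step the estimate by the count of molecules is -26.1 kcal/mol, the computed value -28.0 kcal/mol: 1.9 kcal/mol away, inside the count's margin of 2.1 kcal/mol.

With the class known, -44.2 kcal/mol plus 15.0 kcal/mol comes to -29.2 kcal/mol, which leaves 1.2 kcal/mol to the computed -28.0 kcal/mol, inside the class's margin of 1.3 kcal/mol; on this step the class's rule is the closer of the two.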